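Six atoms make up the ring at the saddle point of the step `CO[C:3]([O:6][C@@H:7](Oc1ccccc1)[CH:5]=[CH2:8])=[CH2:2]>>CO[C:3](=[O:6])[CH2:2][CH2:8]/[CH:5]=[CH:7]\Oc1ccccc1`: C2, C3, O6, C7, C5 and C8, and they sit there as a boat. Reading the left side as I read any substrate, C3 carries a methoxy group, holds the methylene end C2 by a double bond, and reaches C7 through O6. C7 carries a phenoxy group and a vinyl group made of C5 and C8.

The right side tells me which bonds have to change. C2-C8 forms and O6-C7 breaks. C3-O6 rises to a double bond and C7-C5 rises to a double bond. C2-C3 drops to a single bond and C5-C8 drops to a single bond. What comes out is a methyl ester at C3, with the phenoxy group on C7 at the end of the new double bond. The step drawn here, read from left to right, is a Claisen-type [3,3]-sigmatropic rearrangement of an allyl vinyl or allyl aryl ether, sulfide or amine.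

The saddle point and the minima on both sides were optimised at B3LYP-D3(BJ)/def2-SVP, and every other level here is a single point on those geometries. A chemist quoting a barrier needs to know what stands behind it. How high is the climb on these structures? What do the other levels give for this same saddle point, and how far does each number lie from the first one?

One convention for all that comes: unless something else is named, an energy here is an electronic energy at B3LYP-D3(BJ)/def2-SVP in the gas phase and a barrier is counted from the reactant at its lowest located minimum. With the optimised structures themselves, the calculation finds an 18.4 kcal/mol barrier at B3LYP-D3(BJ)/def2-SVP in the gas phase, in electronic energy, above the reactant at its lowest located minimum. The first single point keeps the basis set of the geometry and gives an 18.4 kcal/mol barrier at B3LYP/def2-SVP//B3LYP-D3(BJ)/def2-SVP in the gas phase, in electronic energy, above the reactant at its lowest located minimum. A change of basis set alone brings a 17.8 kcal/mol barrier at B3LYP-D3(BJ)/def2-TZVP//B3LYP-D3(BJ)/def2-SVP in the gas phase, in electronic energy, above the reactant at its lowest located minimum. Another functional on the basis set of the geometry comes out with a 21.5 kcal/mol barrier at PBE0-D3(BJ)/def2-SVP//B3LYP-D3(BJ)/def2-SVP in the gas phase, in electronic energy, above the reactant at its lowest located minimum. A further functional on that same basis set has a 25.7 kcal/mol barrier at ωB97X-D/def2-SVP//B3LYP-D3(BJ)/def2-SVP in the gas phase, in electronic energy, above the reactant at its lowest located minimum. The last single point changes functional and basis set at once, and its answer is a 25.3 kcal/mol barrier at ωB97M-V/def2-TZVP//B3LYP-D3(BJ)/def2-SVP in the gas phase, in electronic energy, above the reactant at its lowest located minimum.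

Now the two ends of the step, reactant and ester, in the same order. Here the calculation has a -35.3 kcal/mol reaction energy at B3LYP-D3(BJ)/def2-SVP in the gas phase, in electronic energy, between the reactant and the product, each at its lowest located minimum, and next to it a -36.0 kcal/mol reaction energy at B3LYP/def2-SVP//B3LYP-D3(BJ)/def2-SVP in the gas phase, in electronic energy, between the reactant and the product, each at its lowest located minimum. The following pair is a -34.1 kcal/mol reaction energy at B3LYP-D3(BJ)/def2-TZVP//B3LYP-D3(BJ)/def2-SVP in the gas phase, in electronic energy, between the reactant and the product, each at its lowest located minimum and a -36.9 kcal/mol reaction energy at PBE0-D3(BJ)/def2-SVP//B3LYP-D3(BJ)/def2-SVP in the gas phase, in electronic energy, between the reactant and the product, each at its lowest located minimum. The remaining two are a -36.1 kcal/mol reaction energy at ωB97X-D/def2-SVP//B3LYP-D3(BJ)/def2-SVP in the gas phase, in electronic energy, between the reactant and the product, each at its lowest located minimum and a -33.2 kcal/mol reaction energy at ωB97M-V/def2-TZVP//B3LYP-D3(BJ)/def2-SVP in the gas phase, in electronic energy, between the reactant and the product, each at its lowest located minimum.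

Back to the barrier, with each single point set against the number from the optimised structures. For the first of them, going from B3LYP-D3(BJ)/def2-SVP to B3LYP/def2-SVP//B3LYP-D3(BJ)/def2-SVP, in electronic energy in the gas phase, moves the barrier, counted from the reactant at its lowest located minimum, by 0.0 kcal/mol: the two values count as about the same. With the change of basis set, going from B3LYP-D3(BJ)/def2-SVP to B3LYP-D3(BJ)/def2-TZVP//B3LYP-D3(BJ)/def2-SVP, in electronic energy in the gas phase, moves the barrier, counted from the reactant at its lowest located minimum, by 0.6 kcal/mol: the two values count as about the same. Turning to the next functional, going from B3LYP-D3(BJ)/def2-SVP to PBE0-D3(BJ)/def2-SVP//B3LYP-D3(BJ)/def2-SVP, in electronic energy in the gas phase, raises the barrier, counted from the reactant at its lowest located minimum, by 3.1 kcal/mol. With the one after it, going from B3LYP-D3(BJ)/def2-SVP to ωB97X-D/def2-SVP//B3LYP-D3(BJ)/def2-SVP, in electronic energy in the gas phase, raises the barrier, counted from the reactant at its lowest located minimum, by 7.3 kcal/mol. For the final single point, going from B3LYP-D3(BJ)/def2-SVP to ωB97M-V/def2-TZVP//B3LYP-D3(BJ)/def2-SVP, in electronic energy in the gas phase, raises the barrier, counted from the reactant at its lowest located minimum, by 6.9 kcal/mol.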